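A: Start from the structure, `C[C:3](N/[CH:1]=[CH:8]/N)=[O:5]`. C3 is the carbonyl carbon of an acetamide: it carries a methyl group, the oxygen O5 and the amide nitrogen. That nitrogen is bonded to C1, C1 is double-bonded to C8, and C8 carries a free amino group.

B: And the product?

A: `C[C@:3]12N[C@H:1]1[C@H:8](N)[O:5]2`. Two new bonds appear in it. C3-C1 forms, and this closes a three-membered ring of C3, the amide nitrogen and C1. C8-O5 forms, and this closes a four-membered ring of C3, C1, C8 and O5. The two rings share the C3-C1 edge.

B: So the carbonyl group and the alkene are both used up.

A: Yes. C3-O5 drops to a single bond, and C1-C8 drops to a single bond. The four reacting atoms are the four atoms of the new oxygen-containing ring, and the transition state has them in a ring of four.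

B: Then my questions. Does the path pass through an intermediate or run straight through? Where on it does the transition state lie? Which of the two new bonds has come further there? And how high is the barrier?

A: Two conventions before any number. For the bonds, bond orders are Wiberg bond orders in the IAO basis. For the energies, energies are given in electronic energy at B3LYP-D3(BJ)/def2-SVP in the gas phase, unless something else is named, and a barrier is counted from the minimum at the reactant end of the path.

B: Fine. The shape of the path, then.

A: The calculation gives a plain answer: the path runs in one stage.

B: Then go to the top and look at the two contacts across the ring of four.

A: According to the calculation, 47% into the stretch of the path in which the bonds change, the electronic energy at B3LYP-D3(BJ)/def2-SVP in the gas phase stands at 73.6 kcal/mol above the minimum at the reactant end of the path; C3-C1 is 1.60 Å long (bond order 0.70), C8-O5 is 2.17 Å long (0.26).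

B: Is that the saddle point itself?

A: It is; the transition state lies at 47% of the stretch of the path in which the bonds change. By the calculation's own measure, judged by how far the bond changes have come, the transition state is central.

B: And the two new bonds against each other at that point?

A: On the computed bond orders, C3-C1 is further along than C8-O5 at the transition state.

B: Each bond also has its own midpoint along the path. Where do those lie?

A: For the carbon-carbon bond the calculation gives that C3-C1 reaches half of its change at 34% of the stretch of the path in which the bonds change. For the carbon-oxygen bond it gives that C8-O5 reaches half of its change at 62% of that stretch.

B: Now move past the top, toward the bicyclic product. What I want to see there is the oxygen contact at C8.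

A: On the product side the calculation finds that 78% into the stretch of the path in which the bonds change, the electronic energy at B3LYP-D3(BJ)/def2-SVP in the gas phase stands at 64.8 kcal/mol above the minimum at the reactant end of the path; C3-C1 is 1.48 Å long (bond order 0.92), C8-O5 is 1.86 Å long (0.60).

B: That leaves the height. What does the calculation give for the climb as a whole?

A: The path's own level gives a barrier of 73.6 kcal/mol in electronic energy above the minimum at the reactant end of the path at B3LYP-D3(BJ)/def2-SVP in the gas phase.

B: And with the energy taken again on the same geometries by the second method?

A: There the calculation gives a barrier of 67.9 kcal/mol in electronic energy above the minimum at the reactant end of the path at ωB97M-V/def2-TZVP//B3LYP-D3(BJ)/def2-SVP in the gas phase.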